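Look at the reactant, `C=C(C)OC/C=C/C(C)=O`, and read it with its labels: `CC(=O)/[CH:7]=[CH:5]/[CH2:6][O:1][C:3](C)=[CH2:2]`. O1 is an ether oxygen. On one side it carries C3, which bears a methyl group and a double bond to the methylene end C2. On the other side it carries the methylene C6, joined to the alkene C5 and C7, and C7 bears an acetyl group. Now look at the product, `CC(=O)[C@H:7]([CH2:2][C:3](C)=[O:1])[CH:5]=[CH2:6]`. What has to happen? C2-C7 forms and O1-C6 breaks. C3-O1 rises to a double bond, and so a new ketone stands at C3. C6-C5 rises to a double bond, which leaves a vinyl group. C2-C3 drops to a single bond, and C5-C7 drops to a single bond. At the transition state the reacting atoms form a ring of six atoms, in a boat shape.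

How high is the barrier? And does that question have one answer, or several? You need a convention before any number: what follows is electronic energy at ωB97M-V/def2-TZVP on geometries from B3LYP-D3(BJ)/def2-SVP in the gas phase wherever nothing else is named, with each barrier counted from the reactant at its lowest located minimum. For this saddle point the calculation finds a barrier in electronic energy above the reactant at its lowest located minimum at ωB97M-V/def2-TZVP//B3LYP-D3(BJ)/def2-SVP in the gas phase that comes to 36.2 kcal/mol.

Now go through the kinds of energy in turn. Zero-point energy is the vibrational energy that a molecule keeps even in its lowest vibrational state. With it included you get a barrier in electronic energy with zero-point energy above the reactant at its lowest located minimum at ωB97M-V/def2-TZVP//B3LYP-D3(BJ)/def2-SVP in the gas phase that comes to 34.5 kcal/mol. Then you have a barrier in enthalpy above the reactant at its lowest located minimum at ωB97M-V/def2-TZVP//B3LYP-D3(BJ)/def2-SVP in the gas phase that comes to 34.3 kcal/mol. After that comes a barrier in free energy (harmonic, 1 atm) above the reactant at its lowest located minimum at ωB97M-V/def2-TZVP//B3LYP-D3(BJ)/def2-SVP in the gas phase that comes to 35.3 kcal/mol. What of the low modes and the standard state? With both changed, the computed value is a barrier in free energy (low modes after Grimme, 1 M) above the reactant at its lowest located minimum at ωB97M-V/def2-TZVP//B3LYP-D3(BJ)/def2-SVP in the gas phase that comes to 35.1 kcal/mol.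

Next, keep the geometries and change the level of theory: with the saddle point and the minima on both sides kept as optimised at B3LYP-D3(BJ)/def2-SVP, the barrier in electronic energy above the reactant at its lowest located minimum in the gas phase comes to 29.2 kcal/mol at B3LYP-D3(BJ)/def2-SVP, 36.7 kcal/mol at M06-2X/6-31G(d), 32.9 kcal/mol at PBE0-D3(BJ)/def2-SVP, 36.6 kcal/mol at ωB97X-D/def2-SVP and 36.2 kcal/mol at ωB97M-V/def2-TZVP. Against the level of the geometries, going from B3LYP-D3(BJ)/def2-SVP to PBE0-D3(BJ)/def2-SVP//B3LYP-D3(BJ)/def2-SVP, in electronic energy in the gas phase, raises the barrier, counted from the reactant at its lowest located minimum, by 3.7 kcal/mol. Likewise, going from B3LYP-D3(BJ)/def2-SVP to ωB97X-D/def2-SVP//B3LYP-D3(BJ)/def2-SVP, in electronic energy in the gas phase, raises the barrier, counted from the reactant at its lowest located minimum, by 7.4 kcal/mol. And going from B3LYP-D3(BJ)/def2-SVP to M06-2X/6-31G(d)//B3LYP-D3(BJ)/def2-SVP, in electronic energy in the gas phase, raises the barrier, counted from the reactant at its lowest located minimum, by 7.5 kcal/mol.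

What does a surrounding medium do to the barrier? For toluene, going from the gas phase to the SMD (solvation model based on density) continuum model of toluene at B3LYP-D3(BJ)/def2-SVP, in electronic energy, moves the barrier, counted from the reactant at its lowest located minimum, by 0.3 kcal/mol, which counts as about the same. For acetonitrile, going from the gas phase to the SMD (solvation model based on density) continuum model of acetonitrile at B3LYP-D3(BJ)/def2-SVP, in electronic energy, moves the barrier, counted from the reactant at its lowest located minimum, by 0.4 kcal/mol, which counts as about the same.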